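Notes on one step, for later use.

The forecaster could see the structures and which bonds change, along with the level and the medium. It could see no number from the calculation: no energy, no length, no charge. The step as drawn is `F[C:5]([CH:6]=[CH2:3])=[CH2:9].c1coc(C[CH:1]=[O:2])c1>>F[C:5]1=[CH:6][CH2:3][O:2][C@@H:1](Cc2ccco2)[CH2:9]1`.

The step drawn here, read from left to right, is a hetero-Diels-Alder reaction of a diene with a heterodienophile.

Partner A is `[CH2:3]=[CH:6][C:5](=[CH2:9])F`, which bears C3, C5, C6 and C9, and partner B is `[O:2]=[CH:1]Cc1ccco1`, which bears C1 and O2.

Reading the drawing first. C9 and C3 are the two methylene ends of the four-carbon chain of partner A, C5 and C6 are its inner carbons, and the fluorine sits on C5. In partner B, C1 is the aldehyde carbon and O2 its oxygen, and one methylene group links C1 to the furan ring. Two bonds form: C9-C1 and C3-O2. C1-O2 drops to a single bond, as do C9-C5 and C6-C3, and C5-C6 rises to a double bond. The product is a six-membered ring made of C1, O2, C3, C6, C5 and C9, with the fluorine still on C5.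

Now the forecast. The forecaster reasoned that a plain aldehyde is a weak dienophile and that this diene is not strongly activated. It expected the cost of bringing two molecules into one tight cycle to add further to the free energy barrier. The forecaster reasoned that C1 should be the electrophilic end of the aldehyde. It reasoned that the fluorine on C5 should donate into the diene and make the neighbouring end C9 more nucleophilic. The forecaster expected a short C9-C1 at the transition state on those grounds. The forecaster reasoned that oxygen should engage C3 only once the carbon bond has largely developed. C3-O2 was therefore expected to be the longer of the two. The forecaster judged that both forming bonds would still be long and the diene only partly distorted. It concluded that the transition state should be central.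

On to the calculation. It locates a saddle point with a single imaginary frequency of 524i cm-1, and the path has a single stage. Within that mode, C9-C1 makes up 58% of the stretching of the two forming bonds in the imaginary mode, and C3-O2 makes up 42% of the stretching of the two forming bonds in the imaginary mode.

Start with the carbon end. The optimised structure has C9-C1 measuring 2.06 Å at the transition state. The forecast of 2.02 Å for C9-C1 came out 0.04 Å too short, which counts as a hit.

Then the oxygen end, where the saddle point has C3-O2 measuring 2.04 Å. The forecast of 2.38 Å for C3-O2 came out 0.34 Å too long.

For comparison, the closed ring has C9-C1 measuring 1.53 Å at the product end of the path and C3-O2 measuring 1.41 Å.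

Lengths alone leave the electrons out, so bond orders and charges come next. Charges are IAO charges and bond orders are Wiberg bond orders in the IAO basis, at B3LYP-D3(BJ)/def2-SVP. The two new links carry a C9-C1 bond order of 0.47 at the transition state and a C3-O2 bond order of 0.34. The three carbon-carbon links of partner A carry a C5-C6 bond order of 1.36, a C9-C5 bond order of 1.38 and a C6-C3 bond order of 1.49. The carbonyl group of partner B has a C1-O2 bond order of 1.45.

How far have the forming bonds come? C9-C1 has covered 47% of the way to its product bond order, and C3-O2 has covered 35% of the way to its product bond order. The two forming bonds have made 41% of their change in bond order on average, and the calculation assigns a synchronicity of 0.85 at the transition state. As for where the saddle point sits along the path, the blind forecast that the transition state would be central holds: the saddle point is central.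

Which pair of frontier orbitals sits closer? The gap from the HOMO of partner B to the LUMO of partner A at B3LYP-D3(BJ)/def2-SVP, 5.1 eV, is smaller than the gap from the HOMO of partner A to the LUMO of partner B at B3LYP-D3(BJ)/def2-SVP, 5.7 eV. Behind that comparison stand the HOMO of partner B at -6.4 eV at B3LYP-D3(BJ)/def2-SVP and the LUMO of partner A at -1.3 eV at B3LYP-D3(BJ)/def2-SVP.

Where has the charge gone at the saddle point? Partner A has given up 0.21 e of charge at the transition state, and partner B has taken up 0.21 e of charge at the transition state. Atom by atom, the aldehyde carbon shows C1 with a charge of 0.28 e at the reactant end of the path and then C1 with a charge of 0.17 e at the transition state. Its oxygen shows O2 with a charge of -0.37 e at the reactant end of the path and then O2 with a charge of -0.45 e at the transition state. The diene end that meets this oxygen shows C3 with a charge of -0.27 e at the reactant end of the path and then C3 with a charge of -0.12 e at the transition state.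

Energies last. The setting, unless another is named: free energy (harmonic, 1 atm), ωB97M-V/def2-TZVP//B3LYP-D3(BJ)/def2-SVP, the gas phase, with a barrier measured from the separated molecules. For the step as a whole, the calculation has a reaction energy of -10.6 kcal/mol at ωB97M-V/def2-TZVP//B3LYP-D3(BJ)/def2-SVP in the gas phase, in free energy (harmonic, 1 atm), between the separate, relaxed molecules of the two sides.

The climb to the saddle point comes apart by partner. The electronic distortion energy of partner B at B3LYP-D3(BJ)/def2-SVP in the gas phase, 15.3 kcal/mol, is smaller than that of partner A, 26.5 kcal/mol. The 26.5 kcal/mol of electronic energy to distort partner A, the 15.3 kcal/mol of electronic energy to distort partner B and the electronic interaction energy of -22.3 kcal/mol between them add up to the barrier of 19.5 kcal/mol in electronic energy above the separated molecules at B3LYP-D3(BJ)/def2-SVP in the gas phase.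

The number to end on is a 38.9 kcal/mol barrier at ωB97M-V/def2-TZVP//B3LYP-D3(BJ)/def2-SVP in the gas phase, in free energy (harmonic, 1 atm), above the separated molecules. The blind forecast of 32.0 kcal/mol for the barrier in free energy (harmonic, 1 atm) above the separated molecules at ωB97M-V/def2-TZVP//B3LYP-D3(BJ)/def2-SVP in the gas phase came out 6.9 kcal/mol too low.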